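The ring in which the bonds change has six atoms, and the labels in the reaction as drawn mark them: `CO[B:2](OC)[CH2:7][C:4]#[C:1]C(F)F.CC[CH:3]=[O:5]>>CC[C@@H:3]([C:1](C(F)F)=[C:4]=[CH2:7])[O:5][B:2](OC)OC`. Walk round it and you pass B2, C7, C4, C1, C3 and O5, then come back to B2. As drawn, from left to right, this step is a propargylboration of an aldehyde, in which the far end of the triple bond takes the carbonyl carbon over a ring of six.

On the left, boron carries two methoxy groups and the methylene carbon C7, and C7 is bonded to C4, one end of the triple bond. The other end, C1, bears the difluoromethyl group. The second partner is a plain aldehyde, with C3 doubly bonded to O5. On the right, C1 holds C3, and boron sits on O5 with three oxygens around it. Two bonds form, C1-C3 and B2-O5, and C7-B2 breaks. Along the chain, C4-C7 rises to a double bond and C1-C4 goes from triple to double, while O5-C3 drops to a single bond.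

I want one number for this step: how high is the barrier? And when two separate molecules have to meet, which number is that?

For a starting figure, here the level is ωB97M-V/def2-TZVP//B3LYP-D3(BJ)/def2-SVP in the gas phase, energies are told in electronic energy and a barrier is measured from the separated molecules, save where something else is named. The calculation gives a 6.3 kcal/mol barrier at ωB97M-V/def2-TZVP//B3LYP-D3(BJ)/def2-SVP in the gas phase, in electronic energy, above the separated molecules.

Now take the same saddle point in other kinds of energy. Zero-point energy is the first thing to bring in, and that gives a 7.7 kcal/mol barrier at ωB97M-V/def2-TZVP//B3LYP-D3(BJ)/def2-SVP in the gas phase, in electronic energy with zero-point energy, above the separated molecules. Enthalpy comes next, with a 6.7 kcal/mol barrier at ωB97M-V/def2-TZVP//B3LYP-D3(BJ)/def2-SVP in the gas phase, in enthalpy, above the separated molecules. Free energy then brings a 22.3 kcal/mol barrier at ωB97M-V/def2-TZVP//B3LYP-D3(BJ)/def2-SVP in the gas phase, in free energy (harmonic, 1 atm), above the separated molecules.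

The treatment of low modes after Grimme places the entropy of each vibration between that of a harmonic oscillator and that of a free rotor, closer to the rotor the softer the vibration is, and leaves zero-point energy and enthalpy harmonic. With that treatment the step shows a 22.2 kcal/mol barrier at ωB97M-V/def2-TZVP//B3LYP-D3(BJ)/def2-SVP in the gas phase, in free energy (low modes after Grimme, 1 atm), above the separated molecules.

The last thing to change is the standard state. The harmonic treatment there comes to a 20.4 kcal/mol barrier at ωB97M-V/def2-TZVP//B3LYP-D3(BJ)/def2-SVP in the gas phase, in free energy (harmonic, 1 M), above the separated molecules. The treatment after Grimme comes to a 20.3 kcal/mol barrier at ωB97M-V/def2-TZVP//B3LYP-D3(BJ)/def2-SVP in the gas phase, in free energy (low modes after Grimme, 1 M), above the separated molecules.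

All of these count from the separated molecules. The two partners also form a complex, and that minimum is a second place to start the count. This second zero gives a 14.7 kcal/mol barrier at ωB97M-V/def2-TZVP//B3LYP-D3(BJ)/def2-SVP in the gas phase, in electronic energy, above the complex of the two partners. For free energy, the same zero gives an 18.3 kcal/mol barrier at ωB97M-V/def2-TZVP//B3LYP-D3(BJ)/def2-SVP in the gas phase, in free energy (harmonic, 1 M), above the complex of the two partners.

Where does the step lead? The path ends with a -37.2 kcal/mol reaction energy at ωB97M-V/def2-TZVP//B3LYP-D3(BJ)/def2-SVP in the gas phase, in electronic energy, between the minima at the two ends of the path. The same path also shows a -37.4 kcal/mol reaction energy at B3LYP-D3(BJ)/def2-SVP in the gas phase, in electronic energy, between the minima at the two ends of the path.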